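`F[C:7]F.C[C:6](Br)=[CH2:4]`

The bonds to make are C7-C4 and C7-C6, and none has to break outright: `F[C:7]F.C[C:6](Br)=[CH2:4]>>C[C@:6]1(Br)[C:7](F)(F)[CH2:4]1`. As drawn, from left to right, this step is an addition of a singlet carbene to an alkene (cyclopropanation). On the left stand two molecules. The carbene `F[C:7]F` is difluorocarbene: C7 carries its two fluorines and has no other partner. The alkene `[CH2:4]=[C:6](C)Br` has its double bond between C6 and C4: C6 carries the bromine and a methyl group, while C4 is a methylene end with two hydrogens. On the right stands one molecule, `C[C@@:6]1(Br)[CH2:4][C:7]1(F)F`, a cyclopropane whose three ring atoms are C4, C6 and C7. C4-C6 drops to a single bond. C6 now has four different partners, namely the bromine, the methyl group, C4 and C7, and the product is drawn as one of its two mirror forms. Reaction energies are differences between the separate, relaxed molecules of the two sides; one set of geometries, optimised at B3LYP-D3(BJ)/def2-SVP, serves both levels; the energies are electronic, in the gas phase. The reaction energy of this step is -52.0 kcal/mol at B3LYP-D3(BJ)/def2-SVP, -46.8 kcal/mol at ωB97M-V/def2-TZVP: a shift of +5.2 kcal/mol. Within the class, over 134 counted steps, the same change of level shifts the reaction energy by +5.1 kcal/mol in the median, by +3.1 kcal/mol to +5.7 kcal/mol in eight of ten; this step, one of those counted, lies inside that span. For a further step in this class, the class's rule gives that step's reaction energy at ωB97M-V/def2-TZVP as the one at B3LYP-D3(BJ)/def2-SVP plus 5.1 kcal/mol, with a margin of 2.0 kcal/mol, that span's farthest reach from its median; it is the shift's spread that the margin measures: how near either level comes to the true value is another matter. Applied to this step, the rule turns -52.0 kcal/mol into -46.9 kcal/mol (plus 5.1 kcal/mol), against -46.8 kcal/mol at ωB97M-V/def2-TZVP; the difference, 0.1 kcal/mol, is inside the margin.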